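`C=C(c1ccc(C(F)(F)F)cc1)/[CH:8]=[CH:4]\[CH:5]=[CH:9]/[CH3:6]>>C=C(c1ccc(C(F)(F)F)cc1)[CH2:8]/[CH:4]=[CH:5]\[CH:9]=[CH2:6]`

`C=C(C(F)(F)F)/[CH:8]=[CH:4]\[CH:5]=[CH:9]/[CH3:6]>>C=C(C(F)(F)F)[CH2:8]/[CH:4]=[CH:5]\[CH:9]=[CH2:6]`

The two reactions shown share their class: either one, taken from left to right as drawn, is a [1,5]-sigmatropic hydrogen shift.

The single change between the two structures is one group: the 4-(trifluoromethyl)phenyl member carries a benzene ring with a trifluoromethyl group para to the chain, and the trifluoromethyl member carries the trifluoromethyl group directly in that position. On the left-hand side of each reaction stands an open chain of seven carbon atoms. Its terminal methyl carbon, C6, bears H6 and is joined to C9. C9 is doubly bonded to C5, C5 is singly bonded to C4, and C4 is doubly bonded to C8. C8 is joined to an unlabelled carbon that carries a terminal methylene and the changed group. On the right-hand side of each reaction stands an isomer of that chain, with C6 as a terminal methylene and C8 as a methylene that bears the former H6. The bond changes are the same for both members. H6-C8 forms and H6-C6 breaks. C6-C9 rises to a double bond, and C5-C4 rises to a double bond. C9-C5 drops to a single bond, and C4-C8 drops to a single bond. On both sides of both reactions, the group sits on the unlabelled carbon next to C8. It therefore stands two bonds from C8 and on none of the atoms whose bonds change.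

Right-hand side less left-hand side, taken between the reactant and the product, each at its lowest located minimum: that is either member's reaction energy; the reaction energies compared are electronic ones, for the gas phase; reactants and products keep the structures optimised at B3LYP-D3(BJ)/def2-SVP, at whichever level their energy is computed; two reaction energies within 1.0 kcal/mol of each other are too close to call; otherwise the more negative one is named as the lower.

At B3LYP-D3(BJ)/def2-SVP the 4-(trifluoromethyl)phenyl member shows a reaction energy of 4.6 kcal/mol, the trifluoromethyl member one of 3.2 kcal/mol; the difference comes to 1.4 kcal/mol, and the lower value belongs to the trifluoromethyl member.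

The 4-(trifluoromethyl)phenyl member has a reaction energy of 4.3 kcal/mol at B3LYP-D3(BJ)/def2-TZVP, the trifluoromethyl member one of 2.7 kcal/mol: the trifluoromethyl member is lower in reaction energy by 1.6 kcal/mol.

On paper, the trifluoromethyl member's reaction forwards and the 4-(trifluoromethyl)phenyl member's backwards add up to an exchange, whose energy is the trifluoromethyl member's reaction energy less the 4-(trifluoromethyl)phenyl member's.

Between B3LYP-D3(BJ)/def2-SVP and B3LYP-D3(BJ)/def2-TZVP the shifts in reaction energy are -0.3 kcal/mol for the 4-(trifluoromethyl)phenyl member, -0.5 kcal/mol for the trifluoromethyl member; that takes the difference from -1.4 kcal/mol to -1.6 kcal/mol: a change of 0.2 kcal/mol.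

For this class the count runs over 146 pairs, which draw on 105 reactions: the median shift of a reaction energy is 0.4 kcal/mol in size, the median change of a difference 0.3 kcal/mol; eight in ten differences change by 0.6 kcal/mol or less; a lower member is named at B3LYP-D3(BJ)/def2-SVP in 81 pairs; at B3LYP-D3(BJ)/def2-TZVP that member stays lower in 66, gives way in none, and the call is too close in 15; this pair is part of that count.

For one more pair from the class, carry the difference at B3LYP-D3(BJ)/def2-SVP over unchanged; eight times out of ten the difference at B3LYP-D3(BJ)/def2-TZVP lies within 0.6 kcal/mol of that; the lower member stays the lower in 66 of 81 pairs that can be ranked; for a single reaction energy the median shift is 0.4 kcal/mol, above the difference's 0.3 kcal/mol yet under two times that; the accuracy of either level is not what these counts test.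

For this pair the rule is off by 0.2 kcal/mol, a miss within the 0.6 kcal/mol that covers eight pairs in ten; and the trifluoromethyl member keeps the lower reaction energy from B3LYP-D3(BJ)/def2-SVP to B3LYP-D3(BJ)/def2-TZVP.

How often such an estimate holds was counted on some computed cases of the class; for further cases it may hold less often.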